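Bonds to make and break in `CS[C:4]([O:6][CH2:8][C:9](Cl)=[CH2:7])=[S:3]>>CS[C:4](=[O:6])[S:3][CH2:7][C:9](Cl)=[CH2:8]`: S3-C7 is made and O6-C8 is broken. The step drawn here, read from left to right, is a concerted [3,3] rearrangement of an O-allylic thiono compound to the S-allylic thiolo compound. In the reactant, C4 is the carbon of a thiocarbonyl group: it has a double bond to S3, a single bond to O6 and a methylthio group. O6 carries a chlorinated allyl chain through the methylene carbon C8. C8 is bonded to C9, which bears the chlorine and a double bond to the methylene end C7. At the saddle point the reacting atoms S3, C4, O6, C8, C9 and C7 form a ring of six atoms, in a boat shape. C4-O6 rises to a double bond and S3-C4 drops to a single bond. The product has a carbonyl carbon at C4, bonded to two sulfur atoms. On the chain, C8-C9 rises to a double bond and C9-C7 drops to a single bond; C8 is now the methylene end, and C7 is the methylene carbon on S3. In this class one molecule passes through the saddle point; level, geometries and harmonic frequencies: B3LYP-D3(BJ)/def2-SVP; an ideal gas, 298.15 K, 1 atm; barriers count from the reactant at its lowest located minimum. Three terms lead from the electronic barrier to the free energy of activation: zero-point energy, thermal enthalpy, and minus the temperature times the entropy, each as a change. A correction of -0.9 kcal/mol leads from this step's barrier of 27.0 kcal/mol in electronic energy to 26.1 kcal/mol in free energy. In the 236 steps counted for this class the median correction is -0.9 kcal/mol, four in five from -1.6 kcal/mol to -0.1 kcal/mol; this step's correction lies inside that range. To estimate a further step of this class, take 0.9 kcal/mol off its electronic barrier and expect to be within 0.8 kcal/mol, as for at least four in five counted steps. Here: 27.0 kcal/mol less 0.9 kcal/mol leaves 26.1 kcal/mol, against 26.1 kcal/mol computed: 0.0 kcal/mol apart, inside the margin.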